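For the reaction `c12[cH:9][cH:7][c:3](cc2n(c(COc2cc(ccc2)C(O)=O)n1)C)Oc1cccc(C)n1.F[C:8](F)F>>O(c1nc(ccc1)C)[C:3]1[C@@H:7]([CH:9]=c2nc(COc3cc(ccc3)C(=O)O)n(C)c2=C1)[C:8](F)(F)F`, how high is the barrier and how long is the C7-C8 bond at the saddle point?

The forecaster could see the structures and the bonds that change, but it could see no number of the calculation. The drawing shows an addition of a small carbon radical to a carbon of a six-membered aromatic ring. In the substrate, C3 carries the ether oxygen and C7 carries a hydrogen, and C7 is bonded to C3 and C9 in the six-membered ring. The carbon of the radical is C8, and the bond C7-C8 forms. C3-C7 and C7-C9, aromatic in the reactant, each falls to a single bond in the product, where C3 carries the unpaired electron as drawn.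

The forecaster pictured the trifluoromethyl radical as strongly electrophilic and pyramidal. It reasoned that the benzimidazole ring would push electron density into the benzene ring, and it thought the oxygen on C3 would make C7 relatively rich in electrons. The forecaster assumed that this polar match would go with a strongly exothermic step. It expected an early transition state, with slight distortion of the ring and slight pyramidalization at C7. The forecaster reasoned that the donor groups should bring the barrier beneath that of addition to plain benzene. Dispersion attraction to the large ring system should pull the energy of the transition state down too. Against that, the loss of the aromatic ring should cost something, and the oxygen would be only a moderate help at the ortho position. It reasoned that an early transition state would mean a long forming bond C7-C8.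

The measure is gas-phase electronic energy, from the separate molecules. The origin of the energies and coordinates is a neural network potential named OrbMol v2.

This step has a reaction energy that comes to -24.5 kcal/mol between the separate, relaxed molecules of the two sides. For the addition, the calculation yields a barrier that comes to 2.0 kcal/mol, and the blind forecast of 2.0 kcal/mol for the barrier proved right to the printed digit. A single starting conformer underlies the barrier.

Now the ring around the attacked carbon. The optimised structures show C3-C7 measuring 1.40 Å at the start of the path, a C3-C7 distance of 1.43 Å at the transition state and a C3-C7 distance of 1.51 Å at the path's end. The second ring bond at the attacked carbon shows a C7-C9 separation of 1.38 Å at the reactant end, a C7-C9 distance of 1.41 Å in the transition state and a C7-C9 distance of 1.50 Å at the product end of the path.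

The new bond comes to a C7-C8 distance of 1.53 Å at the end of the path. The forming bond shows a C7-C8 separation of 2.19 Å in the transition state, and the guess of 2.35 Å for C7-C8 turned out 0.16 Å too long. The potential mimics ωB97M-V with def2-TZVPD. To agree with DFT on similar steps, the energy of the separated reactants was raised by four tenths of a kcal/mol.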